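I take the drawing first, before any energy: `O=[N+]([O-])c1cccc([N:3]=[N+:7]=[N-:9])c1.O=C1NC(=O)[CH:1]=[CH:8]1>>O=C1NC(=O)[C@H:1]2[N:9]=[N:7][N:3](c3cccc([N+](=O)[O-])c3)[C@@H:8]12`. N3 carries the aryl ring, and a nitro group stands meta to N3 on that ring. N7 sits in the middle of the azide chain. N9 is its free end and carries no substituent. C1 and C8 are the two alkene carbons of the five-membered imide ring. Each holds one hydrogen, and each stands next to a carbonyl carbon. The imide nitrogen lies across the ring, away from both. The two carbons are equivalent as drawn.

Two bonds must form: N3-C8 and N9-C1. C8-C1 drops to a single bond, and N3-N7 drops to a single bond. The product carries a new five-membered ring fused to the imide ring, with the aryl group still on N3.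

The step drawn here, read from left to right, is a 1,3-dipolar cycloaddition of an azide to an alkene.

What should the climb cost? The forecaster reasoned that the two carbonyl groups would make the alkene a good partner for the azide. It reasoned that the aryl ring would have to give up part of its conjugation with the azide. The meta nitro group should add slightly to the barrier. Losing the double bond of the imide ring should offset some of this. For the overall energy, the forecaster reasoned that two new bonds would repay the two pi bonds given up, with a clear gain. It expected the lost azide conjugation and the new fused bicycle to temper that gain.

Now I fix the convention. Unless the sentence names something else, read every energy as electronic energy at ωB97M-V/def2-TZVP on geometries from B3LYP-D3(BJ)/def2-SVP in the gas phase and every barrier as measured from the separated molecules.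

First the climb itself. The calculation gives a 16.2 kcal/mol barrier at ωB97M-V/def2-TZVP//B3LYP-D3(BJ)/def2-SVP in the gas phase, in electronic energy, above the separated molecules. The blind forecast of 17.0 kcal/mol for the barrier in electronic energy above the separated molecules at ωB97M-V/def2-TZVP//B3LYP-D3(BJ)/def2-SVP in the gas phase was 0.8 kcal/mol too high, which counts as a hit.

I keep that saddle point and change only the method. One set of structures, the saddle point and the minima on both sides as optimised at B3LYP-D3(BJ)/def2-SVP, gives a barrier in electronic energy above the separated molecules in the gas phase of 9.4 kcal/mol at B3LYP-D3(BJ)/def2-SVP, 8.5 kcal/mol at B3LYP-D3(BJ)/6-31G(d), 8.9 kcal/mol at PBE0-D3(BJ)/def2-SVP, 13.1 kcal/mol at PBE0-D3(BJ)/def2-TZVP and 16.2 kcal/mol at ωB97M-V/def2-TZVP.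

I take each one against the geometry's own method, starting with a change of basis set. Set against B3LYP-D3(BJ)/def2-SVP, B3LYP-D3(BJ)/6-31G(d)//B3LYP-D3(BJ)/def2-SVP moves the barrier, counted from the separated molecules, by 0.9 kcal/mol: the two values count as about the same; both barriers are in electronic energy in the gas phase.

Next I swap the functional. Set against B3LYP-D3(BJ)/def2-SVP, PBE0-D3(BJ)/def2-SVP//B3LYP-D3(BJ)/def2-SVP moves the barrier, counted from the separated molecules, by 0.5 kcal/mol: the two values count as about the same; both barriers are in electronic energy in the gas phase.

Then I keep that functional and change the basis set. Set against B3LYP-D3(BJ)/def2-SVP, PBE0-D3(BJ)/def2-TZVP//B3LYP-D3(BJ)/def2-SVP raises the barrier, counted from the separated molecules, by 3.7 kcal/mol; both barriers are in electronic energy in the gas phase.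

That settles the climb, so I turn to where the step leads. The path ends with a reaction energy of -23.7 kcal/mol at ωB97M-V/def2-TZVP//B3LYP-D3(BJ)/def2-SVP in the gas phase, in electronic energy, between the minima at the two ends of the path. I also note a reaction energy of -20.1 kcal/mol at B3LYP-D3(BJ)/def2-SVP in the gas phase, in electronic energy, between the minima at the two ends of the path. Then comes a reaction energy of -28.5 kcal/mol at ωB97M-V/def2-TZVP//B3LYP-D3(BJ)/def2-SVP in the gas phase, in electronic energy, between the separate, relaxed molecules of the two sides. The blind forecast of -26.0 kcal/mol for the reaction energy in electronic energy between the separate, relaxed molecules of the two sides at ωB97M-V/def2-TZVP//B3LYP-D3(BJ)/def2-SVP in the gas phase was 2.5 kcal/mol too high.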